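`Cl[C:1](=[CH2:5])[CH:7]=[O:8].C1[CH:3]=[CH:6]1`

Chlorine and an aldehyde group both sit on C1 of `Cl[C:1](=[CH2:5])[CH:7]=[O:8]`, and the methylene end C5 is joined to C1 by a double bond. The aldehyde carbon C7 bears one hydrogen, is doubly bonded to O8 and hangs on C1 by a single bond. So the atoms C5, C1, C7 and O8 make a chain of four with a double bond at each end. The partner `C1[CH:3]=[CH:6]1` is a ring of three carbons. Its double bond joins C3 and C6, each of which bears one hydrogen, and the third ring carbon is a methylene group that takes no part in the bond changes. The reaction as drawn is `Cl[C:1](=[CH2:5])[CH:7]=[O:8].C1[CH:3]=[CH:6]1>>Cl[C:1]1=[CH:7][O:8][C@H:6]2C[C@H:3]2[CH2:5]1`. As drawn, from left to right, this step is a hetero-Diels-Alder reaction of a heterodiene with an alkene.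

Two bonds form in this step, and both reach the alkene: C5-C3 joins the methylene end of the heterodiene to one alkene carbon, and O8-C6 joins the aldehyde oxygen to the other. C3-C6 drops to a single bond. In the heterodiene, C5-C1 drops to a single bond and C7-O8 drops to a single bond, while C1-C7 rises to a double bond. The chlorine stays on C1 and takes part in none of these changes. At the saddle point the reacting atoms form a ring of six atoms, and the transition state is endo. The product `Cl[C:1]1=[CH:7][O:8][C@H:6]2C[C@H:3]2[CH2:5]1` has a new six-membered ring of five carbons and O8, which shares C3 and C6 with the ring of three carbons. C1 now bears the chlorine on a double bond to C7, O8 stands between C7 and C6, and C5 is a methylene group linking C1 to C3.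

The geometries come from B3LYP-D3(BJ)/def2-SVP; the barriers, electronic energies in the gas phase, count from the separated molecules. The barrier of this step: 10.4 kcal/mol at M06-2X/def2-TZVP; 10.9 kcal/mol at ωB97M-V/def2-TZVP; the move, +0.5 kcal/mol. For that change the class's median is +0.4 kcal/mol over 153 steps computed alike; eight of ten lie between 0.0 kcal/mol and +0.8 kcal/mol; this step lies inside that span. A small median move, +0.4 kcal/mol: what counts on a next step of this class computed alike is the allowance, 0.4 kcal/mol around the barrier at M06-2X/def2-TZVP with the median added: it held in eight of ten or more of these steps. For this step too the sum came within the allowance: 10.8 kcal/mol, 0.1 kcal/mol from its barrier at ωB97M-V/def2-TZVP; taken as it is, the barrier at M06-2X/def2-TZVP misses that at ωB97M-V/def2-TZVP by 0.5 kcal/mol; this step is one of the 153 steps counted.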